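`FC(F)(F)[C:4]#[N+:1][S-:2].FC(F)(F)[N:3]=[CH2:8]`

Start with the partners: a trifluoromethyl group sits on C4 of the nitrile sulfide `FC(F)(F)[C:4]#[N+:1][S-:2]`, and a second one sits on N3 of the imine `FC(F)(F)[N:3]=[CH2:8]`. In the nitrile sulfide, C4 has a triple bond to N1, which holds the formal plus charge, and the terminal atom S2 holds the formal minus charge. C4 bears no hydrogen, and neither does N3. At the other end of the imine's double bond, C8 is a methylene carbon with two hydrogens. The whole step as drawn: `FC(F)(F)[C:4]#[N+:1][S-:2].FC(F)(F)[N:3]=[CH2:8]>>FC(F)(F)[C:4]1=[N:1][S:2][N:3](C(F)(F)F)[CH2:8]1`. The step drawn here, read from left to right, is a 1,3-dipolar cycloaddition of a nitrile sulfide to an imine. This way round is one of two ways in which these two partners could add; calculation alone does not settle which way such partners take in an experiment.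

The product `FC(F)(F)[C:4]1=[N:1][S:2][N:3](C(F)(F)F)[CH2:8]1` is one neutral molecule with a five-membered ring that holds one sulfur, two nitrogens and two carbons. Two bonds form: C4-C8 joins the nitrile carbon to the methylene carbon, and S2-N3 joins the sulfur to the imine nitrogen. No bond is gone outright. C8-N3 drops to a single bond. C4-N1, triple on the left, stands as a double bond on the right. The formal charges on N1 and S2 are gone on the product side. There, C4 and N3 each have three neighbours, and S2 has two.

Reaction energies are differences between the separate, relaxed molecules of the two sides; all energies are electronic energies in the gas phase; the geometries come from B3LYP-D3(BJ)/def2-SVP and stay the same at both levels. This step's reaction energy is -40.0 kcal/mol at B3LYP-D3(BJ)/def2-SVP and -50.1 kcal/mol at ωB97M-V/def2-TZVP: the reaction energy shifts by -10.1 kcal/mol. Within the class, over 69 counted steps, the shift has its median at -5.4 kcal/mol; -6.8 kcal/mol to -4.4 kcal/mol holds eight of ten; this step is not among those counted; it lies under that span. With a further step of this class in hand, the reaction energy at ωB97M-V/def2-TZVP is estimated as the one at B3LYP-D3(BJ)/def2-SVP less 5.4 kcal/mol; the margin is 1.4 kcal/mol, as far as that span reaches from the median; that margin is on the change of level alone. On this step: -40.0 kcal/mol less 5.4 kcal/mol gives -45.4 kcal/mol; the calculation at ωB97M-V/def2-TZVP has -50.1 kcal/mol; the difference, 4.7 kcal/mol, is outside the margin.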